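Question: how high is the barrier, how long are the two forming bonds at the saddle point, and where on the path does the transition state lie, when `[CH2:4]=[CH:9]/[CH:6]=[CH:2]\Cl` and `O=C1[CH:5]=[CH:1]C(=O)C(Br)=C1` combine to give `O=C1C=C(Br)C(=O)[C@@H]2CC=C[C@H](Cl)[C@H]12`?

The forecaster could see the drawn structures, the list of bonds that change, and the method that was to be used. It could see no energy, no length and no bond order from the calculation. What the drawings show is this. Partner A is `[CH2:4]=[CH:9]/[CH:6]=[CH:2]\Cl`, which bears C2, C4, C6 and C9, and partner B is `O=C1[CH:5]=[CH:1]C(=O)C(Br)=C1`, which bears C1 and C5. Written with its labels, the whole step is `Cl/[CH:2]=[CH:6]\[CH:9]=[CH2:4].O=C1C=C(Br)C(=O)[CH:1]=[CH:5]1>>O=C1C=C(Br)C(=O)[C@@H:1]2[CH2:4][CH:9]=[CH:6][C@H:2](Cl)[C@H:5]12`. Chlorine sits on C2, at one end of the four-carbon chain of partner A, and the other end, C4, is a plain methylene carbon. In partner B the carbons C1 and C5 form the ring double bond that carries no bromine, and each of them is joined to a carbonyl carbon. Two bonds form, C4-C1 and C2-C5. In the drawn product C9-C6 rises to a double bond, while C4-C9, C6-C2 and C1-C5 each appear as single bonds. The reacting atoms form a ring of six atoms at the transition state, and the arrangement treated is the exo one.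

From this the forecaster reasoned toward a barrier. It thought that the reacting double bond of the quinone, with a carbonyl group on either side, should take up electrons readily. It expected the geometry at C2 to turn the chlorine toward the inside of the reactive form of the diene, and it reasoned that this would make the transition state more costly to reach than for a diene without chlorine. For the exo arrangement it expected a loss of stabilising overlap and a relief of contact with the chlorine, and it assumed that the two would roughly cancel.

On the lengths, the forecaster argued that chlorine should pull electrons away from C2 and give back only weakly through its lone pairs. It also expected the size of the chlorine to count at that end. The bond to the substituted end should therefore be the longer and less developed one, and the bond from the methylene end should be the shorter. As to the place on the path, the forecaster pictured one bond appreciably made and the other still weak, and it expected a transition state at the midpoint of the path.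

Now the calculation, beginning with geometry. The optimised saddle point has a single imaginary frequency of 493i cm-1, and the path runs in one stage. At the methylene end it shows a C4-C1 distance of 2.24 Å at the transition state. The forecast of 2.17 Å for C4-C1 was 0.07 Å too short, which counts as a hit. At the chlorine-bearing end the structure has a C2-C5 distance of 2.28 Å. For this second length, the forecast of 2.32 Å for C2-C5 was 0.04 Å too long, which counts as a hit.

The next question is how far the bonding has come. A word on definitions: the bond orders are of Wiberg's kind, in the IAO basis and the charges are IAO charges, at B3LYP-D3(BJ)/def2-SVP. In these terms C4-C1 has made 36% of its change in bond order at the transition state, and C2-C5 has made 35% of its change in bond order. The two bonds are thus more evenly advanced than the forecaster pictured. On the location of the saddle point along the path, the blind forecast that the transition state would be central does not hold: the transition state is early.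

The energies remain, and the convention comes before them: unless something else is named, an energy here is an enthalpy at ωB97M-V/def2-TZVP on geometries from B3LYP-D3(BJ)/def2-SVP in the gas phase, and a barrier is counted from the separated molecules. Splitting the electronic barrier into the parts of the two partners, the analysis finds that the 25.2 kcal/mol of electronic energy to distort partner A, the 10.5 kcal/mol of electronic energy to distort partner B and the electronic interaction energy of -21.2 kcal/mol between them add up to the barrier of 14.5 kcal/mol in electronic energy above the separated molecules at B3LYP-D3(BJ)/def2-SVP in the gas phase. The product side is reached with a reaction energy in enthalpy between the separate, relaxed molecules of the two sides at ωB97M-V/def2-TZVP//B3LYP-D3(BJ)/def2-SVP in the gas phase that comes to -40.2 kcal/mol. The climb to the saddle point comes out as a barrier of 23.0 kcal/mol in enthalpy above the separated molecules at ωB97M-V/def2-TZVP//B3LYP-D3(BJ)/def2-SVP in the gas phase. The blind forecast of 19.0 kcal/mol for the barrier in enthalpy above the separated molecules at ωB97M-V/def2-TZVP//B3LYP-D3(BJ)/def2-SVP in the gas phase was 4.0 kcal/mol too low.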